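Two bonds have to be made in `O=C1CC[N+:9](=[CH2:1])[N-:4]1.C[C:2]#[C:7]C1CCC1>>C[C:2]1=[C:7](C2CCC2)[N:4]2C(=O)CC[N:9]2[CH2:1]1`: C1-C2 and N4-C7.

As drawn, from left to right, this step is a 1,3-dipolar cycloaddition of an azomethine imine to an alkyne.

What does the ring molecule bring? `[CH2:1]=[N+:9]1CCC(=O)[N-:4]1` is a five-membered ring in which N4 and N9 are bonded to each other, with a carbonyl carbon on N4 and a ring methylene on N9. N9 bears the positive charge and a double bond to C1, a methylene carbon outside the ring. N4 bears the negative charge.

What does the alkyne bring? `C[C:2]#[C:7]C1CCC1` has a carbon-carbon triple bond, C2-C7, with a methyl group on C2 and a cyclobutyl group on C7.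

Which atom meets which? C1 bonds to the methyl-bearing C2, and N4 bonds to the cyclobutyl-bearing C7. In the same step C1-N9 drops to a single bond, and C2-C7, triple as drawn in the alkyne, is drawn double in the product.

What is new in the product? `C[C:2]1=[C:7](C2CCC2)[N:4]2C(=O)CC[N:9]2[CH2:1]1` has a new five-membered ring of N4, N9, C1, C2 and C7, which shares N4 and N9 with the old ring. The formal charges are gone, and C1 is now a ring methylene.

The class here is one where two molecules meet at the saddle point; the barriers stand above the separated molecules, and B3LYP-D3(BJ)/def2-SVP supplied energies, geometries and harmonic frequencies, for ideal gases at 298.15 K, 1 atm each. The Gibbs free energy of activation is the electronic barrier plus the changes in zero-point energy and thermal enthalpy, plus the entropy term, which is minus the temperature times the change in entropy. A correction of +16.3 kcal/mol leads from this step's barrier of 5.3 kcal/mol in electronic energy to 21.6 kcal/mol in free energy. By itself the entropy term is +15.5 kcal/mol: two molecules that moved freely are one unit at the saddle point, and that motion is now vibration.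

Among 392 steps of this class the correction runs from +12.7 kcal/mol to +15.4 kcal/mol in four cases of five, with +13.9 kcal/mol as its median; the step told here lies over that range. To estimate a further step of this class, add 13.9 kcal/mol to its electronic barrier and expect to be within 1.5 kcal/mol, as for at least four in five counted steps. Checked on this step itself: 19.2 kcal/mol from the rule, 21.6 kcal/mol from the calculation, a distance of 2.4 kcal/mol, outside the margin.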